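Which bonds change in `CC[C:9]([CH+]/[CH:8]=[CH:4]/F)=[CH2:1]>>CC[C+:9]1C=[CH:8][C@H:4](F)[CH2:1]1`, what does each reacting atom bear, and what barrier does the step have?

The bond to be made is C1-C4, which joins the two ends of the chain. Nothing breaks outright: C1-C9 and C8-C4, the two double bonds of the reactant, each drop to a single bond. As drawn, from left to right, this step is a 4 pi electrocyclic ring closure of a pentadienyl cation.

The reactant `[CH2:1]=[C:9]([CH+]/[CH:8]=[CH:4]/F)CC` is a chain of five carbons with a formal positive charge on its central carbon, the one chain carbon that has no label. On one side of that carbon stands C9, which bears an ethyl group and is double-bonded to C1, a methylene end with two hydrogens and no other substituent. On the other side stands C8, which bears one hydrogen and is double-bonded to C4. C4 is the other end of the chain and bears one hydrogen and a fluorine atom. The C8-C4 double bond is drawn trans, with the fluorine and the cationic carbon on opposite sides. The ethyl group and the fluorine atom stand outside the list of bonds that change, and each stays on its carbon in the step.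

The product `CC[C+:9]1C=[CH:8][C@H:4](F)[CH2:1]1` has a new five-membered carbon ring. In it C1 is a ring methylene and C4 is a stereocentre bearing fluorine and hydrogen, drawn with one configuration. The formal positive charge now stands on C9, and a new double bond joins C8 to the formerly cationic carbon.

Gas phase, electronic energies, barriers from the reactant at its lowest located minimum; the geometries come from B3LYP-D3(BJ)/def2-SVP. -1.2 kcal/mol: by so much this step's barrier moves from B3LYP/def2-SVP, 13.4 kcal/mol, to B3LYP-D3(BJ)/def2-SVP, 12.2 kcal/mol. Its class, 87 steps computed alike, has a median of -1.2 kcal/mol for that change, with eight of ten from -2.3 kcal/mol to -0.2 kcal/mol: this step lies inside that span. A next step of this class computed alike: its barrier at B3LYP/def2-SVP plus the class's median, give or take 1.1 kcal/mol, is what to expect at B3LYP-D3(BJ)/def2-SVP: it held in eight of ten or more of these steps. On this step itself 13.4 kcal/mol with the median added gives 12.2 kcal/mol, 0.0 kcal/mol from the 12.2 kcal/mol at B3LYP-D3(BJ)/def2-SVP: within that allowance; with nothing added the two barriers lie 1.2 kcal/mol apart; this step is itself among the 87 steps counted.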